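The bonds to make in `COC(=O)C[C:5]#[N+:3][S-:4].C/[CH:8]=[CH:6]/C=O>>COC(=O)C[C:5]1=[N:3][S:4][C@@H:8](C)[C@@H:6]1C=O` are C5-C6 and S4-C8. No bond is lost outright. C5-N3 drops to a double bond, and C6-C8 drops to a single bond. As drawn, from left to right, this step is a 1,3-dipolar cycloaddition of a nitrile sulfide to an alkene.

The nitrile sulfide is `COC(=O)C[C:5]#[N+:3][S-:4]`. Reading along its chain, the carbonyl carbon of a methyl ester is tied to a methylene group, and that methylene group is tied to C5. C5 carries a triple bond to N3, and N3 carries a single bond to S4. The formal charges are plus on N3 and minus on S4. S4 has no other neighbour, and C5 has the methylene group as its only substituent. The two ends of the reacting three-atom unit are C5 and S4, with N3 between them.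

The alkene is `C/[CH:8]=[CH:6]/C=O`, drawn trans, with four carbons in all. C8 bears a methyl group and one hydrogen. C6 bears a formyl group and one hydrogen. These two carbons are the only atoms of this molecule that take a new bond; the formyl group keeps its carbon-oxygen double bond on both sides of the arrow, and the ester group stands unchanged as well.

The pairing as drawn puts C5 on C6, the carbon with the formyl group, and S4 on C8, the carbon with the methyl group. The product, `COC(=O)C[C:5]1=[N:3][S:4][C@@H:8](C)[C@@H:6]1C=O`, has a new uncharged five-membered ring of three carbons, one nitrogen and one sulfur, with C6 and C8 as its two new stereocentres.

Geometries from B3LYP-D3(BJ)/def2-SVP; on them electronic energies in the gas phase, barriers from the complex of the two partners. From the separated molecules this step's barrier at B3LYP-D3(BJ)/def2-SVP reads -1.6 kcal/mol: the minus sign means that the saddle point lies below them; they first bind to a complex 12.9 kcal/mol below them, and from that complex the barriers here are counted. The depth of the complex is no sharp number here: in a double-zeta basis close partners borrow each other's basis functions, and that lowers both the complex and the transition state by a few kcal/mol against the separated molecules. At B3LYP-D3(BJ)/def2-SVP this step's barrier is 11.3 kcal/mol, at B3LYP-D3(BJ)/def2-TZVP 11.9 kcal/mol: a move by +0.6 kcal/mol. The 667 steps of its class computed alike show +0.7 kcal/mol in the median for that change, eight of ten between +0.1 kcal/mol and +1.1 kcal/mol: this step lies inside that span. The barrier at B3LYP-D3(BJ)/def2-SVP with the class's median added came within 0.6 kcal/mol of the barrier at B3LYP-D3(BJ)/def2-TZVP in eight of ten or more of these steps: allow for as much on a next step of the class. For this step the sum is 12.0 kcal/mol and the barrier at B3LYP-D3(BJ)/def2-TZVP 11.9 kcal/mol: 0.1 kcal/mol apart, within the allowance; with nothing added the two barriers lie 0.6 kcal/mol apart; this step is itself among the 667 steps counted.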